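When the molecule with the phenyl ring and the sulfur end meets this terminal alkyne, which alkyne carbon ends up on sulfur, and how high is each barrier?

Let us begin with the two molecules as drawn. The first is `c1ccc([C:7]#[N+:4][S-:9])cc1`. Its reacting chain is three atoms long: C7, N4 and S9. C7 carries the phenyl ring and is joined to N4 by a triple bond. N4 bears a formal positive charge, and S9, at the other end, bears a formal negative charge and carries no group at all. The second molecule is `FC(F)(F)OC[C:5]#[CH:6]`. Its triple bond joins C5 and C6. C6 is the terminal carbon and bears one hydrogen. C5 carries the substituent: a methylene group, then an oxygen, then a trifluoromethyl group.

Each molecule therefore brings two unlike ends, and two ends can meet two ends in two ways. Here is the fork. One way is the substituted carbon at carbon path: `c1ccc([C:7]#[N+:4][S-:9])cc1.FC(F)(F)OC[C:5]#[CH:6]>>FC(F)(F)OC[c:5]1[c:7](-c2ccccc2)[n:4][s:9][cH:6]1`. On it C7-C5 forms and S9-C6 forms, and the product is `FC(F)(F)OCc1csnc1-c1ccccc1`, with the phenyl ring and the trifluoromethoxymethyl group on neighbouring ring carbons. The other way is the substituted carbon at sulfur path: `c1ccc([C:7]#[N+:4][S-:9])cc1.FC(F)(F)OC[C:5]#[CH:6]>>FC(F)(F)OC[c:5]1[s:9][n:4][c:7](-c2ccccc2)[cH:6]1`. On it C7-C6 forms and S9-C5 forms, and the product is `FC(F)(F)OC[c:5]1[cH:6][c:7](-c2ccccc2)[n:4][s:9]1`, where C6 and its hydrogen stand between the two substituted ring carbons. Either way the product holds a five-membered ring in which sulfur and nitrogen are bonded to each other.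

What might one guess from the structures alone? The forecaster reasoned that S9 would be the nucleophilic end of the dipole and C7 the electrophilic end. It reasoned that the inductive pull of the trifluoromethoxy group should leave C5 somewhat poor in electrons, which would mildly favour attack of sulfur at C5. The forecaster thought that the other orientation would bring the substituent on C5 directly against the phenyl ring on C7. It argued that both effects would point the same way. The forecaster expected that the substituted carbon at sulfur path would have the lower barrier, and it judged that these two effects would fix the size of the gap.

A word on the energies: here the level is ωB97M-V/def2-TZVP//B3LYP-D3(BJ)/def2-SVP in the gas phase, energies are told in electronic energy and a barrier is measured from the separated molecules, save where something else is named. On the two barriers, the blind forecast that the substituted carbon at sulfur path would have the lower barrier holds: the barrier in electronic energy above the separated molecules at ωB97M-V/def2-TZVP//B3LYP-D3(BJ)/def2-SVP in the gas phase on the substituted carbon at sulfur path, 8.2 kcal/mol, is lower than that on the substituted carbon at carbon path, 9.7 kcal/mol. The blind forecast of 1.8 kcal/mol for the gap by which the substituted carbon at sulfur path would lie below the other, both barriers taken in electronic energy above the separated molecules at ωB97M-V/def2-TZVP//B3LYP-D3(BJ)/def2-SVP in the gas phase, came out 0.3 kcal/mol too large, which counts as a hit.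

Now let us walk up to each transition state and look at the bonds being made. Take the substituted carbon at carbon path. Its saddle point has lengths of 2.37 Å for C7-C5 and 2.63 Å for S9-C6 at the transition state of the substituted carbon at carbon path. Turn then to the substituted carbon at sulfur path, whose saddle point has lengths of 2.26 Å for C7-C6 and 2.79 Å for S9-C5 at the transition state of the substituted carbon at sulfur path.

Distances alone leave open how far each new bond has come, and for that we need a measure: the bond orders are of Wiberg's kind, in the IAO basis, at B3LYP-D3(BJ)/def2-SVP. With that measure, S9-C6 and C7-C5 are about equally far along at the transition state of the substituted carbon at carbon path. Across the pair, the two paths are about the same in the mean share of their change in bond order that the two forming bonds have made and the synchronicity, all at the transition state. As for the place of the saddle point along the reaction, the transition state is early in both paths.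

Now set the two paths side by side. The substituted carbon at sulfur path is favoured over the substituted carbon at carbon path, of the paths computed. Put as a gap, the barrier in electronic energy above the separated molecules at ωB97M-V/def2-TZVP//B3LYP-D3(BJ)/def2-SVP in the gas phase of the substituted carbon at carbon path lies 1.5 kcal/mol above that of the substituted carbon at sulfur path.

What about the two products at the end of the paths? The reaction energy in electronic energy between the separate, relaxed molecules of the two sides at ωB97M-V/def2-TZVP//B3LYP-D3(BJ)/def2-SVP in the gas phase on the substituted carbon at carbon path, -88.9 kcal/mol, is lower than that on the substituted carbon at sulfur path, -87.2 kcal/mol.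

One last look goes back to the same two transition states, where the barrier in electronic energy above the separated molecules at B3LYP-D3(BJ)/def2-SVP in the gas phase on the substituted carbon at carbon path, 6.1 kcal/mol, is higher than that on the substituted carbon at sulfur path, 4.3 kcal/mol.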